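Start with the bromo member as drawn: `Br/[CH:4]=[CH:2]/[CH:6]=[CH2:3].FC(F)[CH:1]=[O:5]>>FC(F)[C@@H:1]1[CH2:3][CH:6]=[CH:2][C@H:4](Br)[O:5]1`. The diene `[CH2:3]=[CH:6]/[CH:2]=[CH:4]/Br` has two ends that matter. One end, C3, is a bare methylene, and the other end, C4, carries a bromine. The aldehyde `[O:5]=[CH:1]C(F)F` brings C1, which carries the difluoromethyl group, and O5, which carries nothing else. C3-C1 is a new bond and C4-O5 is the other, and the product `FC(F)[C@@H:1]1[CH2:3][CH:6]=[CH:2][C@H:4](Br)[O:5]1` is a six-membered ring with one oxygen in it. C1-O5 drops to a single bond, C3-C6 drops to a single bond, C2-C4 drops to a single bond, and C6-C2 rises to a double bond.

The hydrogen member uses the diene `[CH2:3]=[CH:6][CH:2]=[CH2:4]` with the same aldehyde. The one change is a hydrogen in place of the bromine, and it sits directly on C4, an atom that takes a new bond. What does that swap do to the barrier? And what does it do to the way the two new bonds form?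

For the energies, the level is ωB97M-V/def2-TZVP//B3LYP-D3(BJ)/def2-SVP in the gas phase, the energies are given in electronic energy and a barrier is counted from the separated molecules, unless something else is named. In the calculation, going from the hydrogen member to the bromo member lowers the barrier in electronic energy above the separated molecules at ωB97M-V/def2-TZVP//B3LYP-D3(BJ)/def2-SVP in the gas phase by 1.1 kcal/mol, from 19.5 kcal/mol to 18.4 kcal/mol.

Now the transition state of each member, one bond at a time. For the bonds, bond orders are Wiberg bond orders in the IAO basis, at B3LYP-D3(BJ)/def2-SVP. The bond to ask about is C4-O5, at the carbon that carries the change. How far has it come? In the computed structures, the share of its change in bond order that C4-O5 has made at the transition state of the hydrogen member, 32%, is larger than that at the transition state of the bromo member, 23%.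

Then C3-C1, at the methylene end, and the mean of the two new bonds. Here the two members are about the same in the mean share of their change in bond order that the two forming bonds have made and the share of its change in bond order that C3-C1 has made, all at the transition state. Within the bromo member, C3-C1 is further along than C4-O5 at the transition state of the bromo member.

How evenly do the two new bonds form? The calculation has an answer for each member: the synchronicity at the transition state of the bromo member, 0.64, is smaller than that at the transition state of the hydrogen member, 0.82. And where on the path do these transition states stand? Here the transition state is early in both members.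

The step ends in the ring, and the two ends of the path can be set side by side: the reaction energy in electronic energy between the separate, relaxed molecules of the two sides at ωB97M-V/def2-TZVP//B3LYP-D3(BJ)/def2-SVP in the gas phase for the hydrogen member, -33.9 kcal/mol, is higher than that for the bromo member, -35.5 kcal/mol.

The geometry's own level has its figures for the pair too: the barrier in electronic energy above the separated molecules at B3LYP-D3(BJ)/def2-SVP in the gas phase for the hydrogen member, 13.8 kcal/mol, is higher than that for the bromo member, 12.4 kcal/mol.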